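Let's begin at the reactant end of the path, where every bond still stands as drawn on the left of this reaction: `COC(=O)[C:8](C)=[N+:2]=[N-:7].C[C:4]#[C:9]CO>>COC(=O)[C@:8]1(C)[N:2]=[N:7][C:4](C)=[C:9]1CO`. As drawn, from left to right, this step is a 1,3-dipolar cycloaddition of a diazo compound to an alkyne.

Take the left-hand molecule with me. C8 carries a methyl group and a methyl ester group, and it is doubly bonded to N2. N2 bears the formal positive charge and is doubly bonded to N7, which bears the formal negative charge. Now the second molecule. C4 and C9 share a triple bond; C4 carries a methyl group and C9 a hydroxymethyl group.

Next, compare the two sides. On the right, C8 is joined to C9 and N7 is joined to C4, so a ring closes. Count around it and you get five atoms: C8, N2, N7, C4 and C9. You have now found the two bonds that form, C8-C9 and N7-C4. Read on around the ring. C8-N2 drops to a single bond, and C9-C4 is drawn as a double bond on the right. C8 now has four single bonds: to the ring atoms N2 and C9, to its methyl group and to its ester group.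

Now follow the path. Where does the transition state lie? The transition state is reached at 34% of the stretch of the path in which the bonds change.

For the bonds from here on, charges are IAO charges and bond orders are Wiberg bond orders in the IAO basis. How far have the two forming bonds come at that saddle point? Early or late is judged here by the bond orders: on average the two forming bonds have come 28% of their way at the transition state (early under 40%, late over 60%), which makes it early; the place on the way, in per cent of the stretch, is a second measure.

Now the energies: energies are given in electronic energy at B3LYP-D3(BJ)/def2-SVP in the gas phase and a barrier is counted from the complex of the two partners, unless something else is named. How high is the transition state? The calculation gives a barrier of 24.8 kcal/mol in electronic energy above the complex of the two partners at B3LYP-D3(BJ)/def2-SVP in the gas phase. Right beside it stands a barrier of 24.9 kcal/mol in electronic energy above the complex of the two partners at ωB97M-V/def2-TZVP//B3LYP-D3(BJ)/def2-SVP in the gas phase. The path runs in one stage.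

Look again at the atom pairs C8 and C9, N7 and C4. 48% into the stretch of the path in which the bonds change, the electronic energy at B3LYP-D3(BJ)/def2-SVP in the gas phase stands at 21.8 kcal/mol above the complex of the two partners; C8-C9 is 2.13 Å long (bond order 0.46), N7-C4 is 2.05 Å long (0.48).

Stay with C8-C9 and N7-C4. 97% into that stretch the energy stands at -22.8 kcal/mol; C8-C9 is 1.61 Å long (bond order 0.93), N7-C4 is 1.51 Å long (1.01).

The point at 97% of that stretch is not the path's end: its energy stands 13.4 kcal/mol above the minimum at the product end of the path. For the step as a whole, the calculation finds a reaction energy of -36.2 kcal/mol in electronic energy between the minima at the two ends of the path at B3LYP-D3(BJ)/def2-SVP in the gas phase.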